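Look first at what the forecaster could see, and at what it could not. It could see the structures, the bonds that change, the level and the medium. It could see no number from the calculation: no energy, no length, no bond order. Here is the step as drawn: `C[C:4]1=[C:3](c2ccccc2F)[CH2:8][O:6][S@:7](=O)[CH2:2]1>>C[C:4]([C:3](c1ccccc1F)=[CH2:8])=[CH2:2].O=[S:7]=[O:6]`.

What can you read off that drawing for yourself? On the left stands a six-membered ring made of C2, C4, C3, C8, O6 and S7. C4 carries the methyl group and C3 carries the fluorophenyl group, and these two ring carbons share a double bond. S7 carries a second oxygen outside the ring. On the right stand the diene `[CH2:2]=[C:4](C)[C:3](=[CH2:8])c1ccccc1F` and sulfur dioxide, `O=[S:7]=[O:6]`. Which bonds have to change? C2-S7 breaks and C8-O6 breaks. C2-C4 rises to a double bond, C3-C8 rises to a double bond, and C4-C3 drops to a single bond. O6-S7 gains double-bond character. The step drawn here, read from left to right, is a retro-hetero-Diels-Alder loss of sulfur dioxide from a sultine to a diene.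

Now put yourself in the forecaster's place. What would you reason from these structures alone? Start with the height of the barrier. The forecaster reasoned that the fluorophenyl and methyl groups would stabilize the developing diene. It reasoned that these groups would lower the barrier. The forecaster thought that loss of a small gas molecule and conjugation in the diene should carry the step downhill in free energy. The forecaster concluded with one figure for the free-energy barrier.

How would the two breaking bonds look at the saddle point? The forecaster judged the carbon-sulfur bond to be long and weak. The forecaster expected a considerable stretch in that bond. The forecaster judged the carbon-oxygen bond to be shorter and stiffer. Only a moderate stretch should appear there.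

And the look of the saddle point as a whole? The forecaster reasoned that the sulfur dioxide fragment would already be largely formed while the carbon-sulfur bond was still going. A transition state of central character should result.

Now leave the forecast and open the calculation. Where do you begin? You begin with the scale on which the energies are read: barriers are counted from the reactant at its lowest located minimum; unless something else is named they are given in free energy (low modes after Grimme, 1 atm), in the gas phase, at ωB97M-V/def2-TZVP//B3LYP-D3(BJ)/def2-SVP. How high is the climb? The calculation gives a barrier of 21.4 kcal/mol in free energy (low modes after Grimme, 1 atm) above the reactant at its lowest located minimum at ωB97M-V/def2-TZVP//B3LYP-D3(BJ)/def2-SVP in the gas phase. The blind forecast of 25.0 kcal/mol for the barrier in free energy (low modes after Grimme, 1 atm) above the reactant at its lowest located minimum at ωB97M-V/def2-TZVP//B3LYP-D3(BJ)/def2-SVP in the gas phase came out 3.6 kcal/mol too high.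

What separates the two sides of the equation? Here the computed value is a reaction energy in free energy (low modes after Grimme, 1 atm) between the separate, relaxed molecules of the two sides at ωB97M-V/def2-TZVP//B3LYP-D3(BJ)/def2-SVP in the gas phase that comes to -5.4 kcal/mol.

Turn next to the geometry, and take the carbon-sulfur bond. The optimised structures have C2-S7 measuring 1.88 Å at the reactant end of the path and C2-S7 measuring 2.22 Å at the transition state. The forecast of 2.45 Å for C2-S7 came out 0.23 Å too long.

Now the other bond that breaks. Along the path you meet C8-O6 measuring 1.45 Å at the reactant end of the path and C8-O6 measuring 2.01 Å at the transition state. The forecast of 2.05 Å for C8-O6 came out 0.04 Å too long, which counts as a hit.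

Lengths are one measure, and electrons give you another. By bond order is meant the Wiberg bond order in the IAO basis, by charge the IAO charge, at B3LYP-D3(BJ)/def2-SVP. Put the two breaking bonds side by side at the saddle point. The bond order of C2-S7 at the transition state, 0.45, is larger than that of C8-O6, 0.37. What about the carbon skeleton of the coming diene? The same structure carries a C2-C4 bond order of 1.33 at the transition state, a C3-C8 bond order of 1.42 and a C4-C3 bond order of 1.37. Inside the departing fragment it has an O6-S7 bond order of 1.12.

What do the charges on that fragment do? Oxygen O6 carries a charge of -0.57 e on O6 at the reactant end of the path and a charge of -0.70 e on O6 at the transition state. Sulfur S7 carries a charge of 1.25 e on S7 at the reactant end of the path and a charge of 1.27 e on S7 at the transition state.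

How far along are the bonds that break? C2-S7 stands at 49% of its change in bond order, and C8-O6 stands at 60% of its change in bond order. On average the two breaking bonds stand at 54% of their change in bond order, with a synchronicity of 0.90 at the transition state. And how does the path run from end to end? The path has a single stage. That leaves the look of the saddle point. The blind forecast that the transition state would be central holds: the saddle point is central.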